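A: The forecaster pictured a five-membered ring coming apart in this step: `O=[c:2]1[o:4][n:1][c:6]([CH2:8]C2CCCC2)[o:9]1>>O=[C:2]=[O:4].C1CCC([CH2:8][N:1]=[C:6]=[O:9])C1`.

B: What class of step is that?

A: The step drawn here, read from left to right, is a loss of carbon dioxide from a dioxazolone to an isocyanate (the Lossen type).

B: Then read the drawing for me.

A: The ring holds C2, O4, N1, C6 and O9. C8 is bonded to C6 in the reactant and to N1 in the isocyanate. C2-O9, N1-O4 and C8-C6 break, and C8-N1 forms. C2 ends up in carbon dioxide with O4, while O9 stays on C6.

B: How did the forecaster reach a barrier from that?

A: It reasoned that several bonds must be disturbed at once. It expected the weak nitrogen-oxygen bond to stretch substantially before migration became favourable. It argued that a primary alkyl group migrates less readily than aryl or branched alkyl, so that no special stabilisation would lower the barrier.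

B: And the geometry of the saddle point?

A: The forecaster pictured the ester-like C2-O9 bond as stretched but unbroken. It expected C8-C6 to lie between bonded and broken, with its cleavage driven by a deficiency developing at N1. It reasoned that the leaving-group bonds would be well stretched, that the migration would be only partly advanced and that the driving force would be large. The forecaster concluded that the transition state would be central.

B: Good. Bring in the calculation, energy to begin with.

A: What follows is electronic energy at PBE0-D3(BJ)/def2-SVP on geometries from B3LYP-D3(BJ)/def2-SVP in the gas phase wherever nothing else is named, with each barrier counted from the minimum at the reactant end of the path.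

B: So how high is the climb?

A: Keeping the structures of the saddle point and of the minima on both sides as B3LYP-D3(BJ)/def2-SVP gave them, the barrier in electronic energy above the minimum at the reactant end of the path in the gas phase is 38.3 kcal/mol at B3LYP-D3(BJ)/def2-SVP, 38.5 kcal/mol at B3LYP/6-31G(d), 35.0 kcal/mol at B3LYP-D3(BJ)/def2-TZVP, 42.1 kcal/mol at ωB97M-V/def2-TZVP and 45.9 kcal/mol at PBE0-D3(BJ)/def2-SVP. The blind forecast of 37.0 kcal/mol for the barrier in electronic energy above the minimum at the reactant end of the path at PBE0-D3(BJ)/def2-SVP//B3LYP-D3(BJ)/def2-SVP in the gas phase lies 8.9 kcal/mol under the calculated value.

B: And the two ends of the path?

A: The calculation places between them a reaction energy in electronic energy between the minima at the two ends of the path at PBE0-D3(BJ)/def2-SVP//B3LYP-D3(BJ)/def2-SVP in the gas phase that comes to -37.4 kcal/mol.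

B: Take C8-C6 next.

A: The optimised structures have C8-C6 at 1.48 Å at the reactant end of the path and C8-C6 at 1.57 Å at the transition state. The forecast of 1.85 Å for C8-C6 is 0.28 Å longer than the calculated value.

B: Now C2-O9.

A: Here the path has C2-O9 at 1.38 Å at the reactant end of the path and C2-O9 at 2.18 Å at the transition state. The forecast of 1.75 Å for C2-O9 is 0.43 Å shorter than the calculated value.

B: What of the remaining two bonds?

A: For N1-O4 there is N1-O4 at 1.41 Å at the reactant end of the path and N1-O4 at 1.94 Å at the transition state. For C8-N1 there is C8-N1 at 2.21 Å and C8-N1 at 1.44 Å at the product end of the path.

B: What motion does the saddle point carry?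

A: It has a single imaginary frequency of 412i cm-1. Of the stretching of the four forming and breaking bonds in the imaginary mode, N1-O4 makes up 45%, and of the stretching of the four forming and breaking bonds in the imaginary mode, C2-O9 makes up 38%. Of the stretching of the four forming and breaking bonds in the imaginary mode, C8-N1 makes up 14%, and of the stretching of the four forming and breaking bonds in the imaginary mode, C8-C6 makes up 3%.

B: Go on to the electrons.

A: Next, bond orders are Wiberg bond orders in the IAO basis and charges are IAO charges, at B3LYP-D3(BJ)/def2-SVP.

B: Then how far has each bond come?

A: C2-O9 has covered 82% of the way to its product bond order at the transition state, and N1-O4 has covered 66% of the way to its product bond order. C8-C6 has covered 20% of the way to its product bond order, and C8-N1 has covered 14% of the way to its product bond order.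

B: And over all four?

A: On average the four forming and breaking bonds stand at 45% of their change in bond order. The structure has a synchronicity of 0.58 at the transition state. Along the path the bonds change in one stage.

B: Where does that place the saddle point on the path?

A: The blind forecast that the transition state would be central holds: the transition state is central.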